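In `c1ccc([C:7]#[N+:6][S-:9])cc1.FC(F)(F)C[C:4]#[CH:5]>>FC(F)(F)C[c:4]1[c:7](-c2ccccc2)[n:6][s:9][cH:5]1`, C7 carries a phenyl group and is bound to N6, which carries S9, with a formal positive charge on N6 and a formal negative charge on S9. In the other partner, C4 carries the methylene end of a trifluoroethyl group and C5 carries hydrogen alone; C4 and C5 are joined by a triple bond. The product is a five-membered ring with the phenyl group and the trifluoroethyl group on neighbouring carbons. Two bonds form, C7-C4 and S9-C5. The step drawn here, read from left to right, is a 1,3-dipolar cycloaddition of a nitrile sulfide to an alkyne.

The forecaster reasoned that high-lying sulfur lone pairs should make this dipole reactive and easy to bend. It expected only weak activation from the alkyne, since the trifluoromethyl group should act across one methylene by induction alone. The forecaster judged that the phenyl-bearing carbon should pay some cost on meeting the substituted alkyne carbon, and that sulfur should bond comfortably to the unsubstituted end. The forecaster expected the barrier of an activated dipole adding to a plain alkyne. For the reaction energy the forecaster reasoned that two new sigma bonds should replace pi bonding, and that a fragile dipole of high energy should give way to a stabilised ring. It expected a drop beyond that of an olefin cycloaddition.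

To fix the scale, energies are given in electronic energy at ωB97M-V/def2-TZVP//B3LYP-D3(BJ)/def2-SVP in the gas phase and a barrier is counted from the separated molecules, unless something else is named. The saddle point stands at a barrier of 11.0 kcal/mol above the separated molecules, in electronic energy at ωB97M-V/def2-TZVP//B3LYP-D3(BJ)/def2-SVP in the gas phase. As for the height of this climb, the blind forecast of 11.0 kcal/mol for the barrier in electronic energy above the separated molecules at ωB97M-V/def2-TZVP//B3LYP-D3(BJ)/def2-SVP in the gas phase is exactly the calculated value and counts as a hit. With zero-point energy included, the calculation has a barrier of 11.4 kcal/mol above the separated molecules, in electronic energy with zero-point energy at ωB97M-V/def2-TZVP//B3LYP-D3(BJ)/def2-SVP in the gas phase. The enthalpy entry is a barrier of 11.4 kcal/mol above the separated molecules, in enthalpy at ωB97M-V/def2-TZVP//B3LYP-D3(BJ)/def2-SVP in the gas phase.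

The free energy of activation is the free energy of the saddle point minus that of the separated molecules, each in a chosen standard state. The harmonic treatment brings a barrier of 23.0 kcal/mol above the separated molecules, in free energy (harmonic, 1 atm) at ωB97M-V/def2-TZVP//B3LYP-D3(BJ)/def2-SVP in the gas phase. Treating the low modes after Grimme brings a barrier of 24.5 kcal/mol above the separated molecules, in free energy (low modes after Grimme, 1 atm) at ωB97M-V/def2-TZVP//B3LYP-D3(BJ)/def2-SVP in the gas phase. The other standard state, with harmonic modes, brings a barrier of 21.2 kcal/mol above the separated molecules, in free energy (harmonic, 1 M) at ωB97M-V/def2-TZVP//B3LYP-D3(BJ)/def2-SVP in the gas phase. With the low modes after Grimme, that standard state brings a barrier of 22.7 kcal/mol above the separated molecules, in free energy (low modes after Grimme, 1 M) at ωB97M-V/def2-TZVP//B3LYP-D3(BJ)/def2-SVP in the gas phase.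

The level of theory is the next thing to vary: keeping the structures of the saddle point and of the minima on both sides as B3LYP-D3(BJ)/def2-SVP gave them, the barrier in electronic energy above the separated molecules in the gas phase is 7.5 kcal/mol at B3LYP-D3(BJ)/def2-SVP, 7.7 kcal/mol at B3LYP-D3(BJ)/6-31G(d), 10.5 kcal/mol at ωB97X-D/def2-SVP, 13.0 kcal/mol at ωB97X-D/def2-TZVP and 11.0 kcal/mol at ωB97M-V/def2-TZVP. A comparison within one functional comes next. With B3LYP-D3(BJ)/def2-SVP as the reference, B3LYP-D3(BJ)/6-31G(d)//B3LYP-D3(BJ)/def2-SVP moves the barrier, counted from the separated molecules, by no more than 0.2 kcal/mol, in electronic energy in the gas phase: the two values count as about the same. The other functional follows on the same reference. With B3LYP-D3(BJ)/def2-SVP as the reference, ωB97X-D/def2-SVP//B3LYP-D3(BJ)/def2-SVP gives a barrier, counted from the separated molecules, that is 3.0 kcal/mol higher, in electronic energy in the gas phase. The larger basis set of that functional comes last. With B3LYP-D3(BJ)/def2-SVP as the reference, ωB97X-D/def2-TZVP//B3LYP-D3(BJ)/def2-SVP gives a barrier, counted from the separated molecules, that is 5.5 kcal/mol higher, in electronic energy in the gas phase.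

What remains is where the step leads. The path closes with a reaction energy of -78.5 kcal/mol between the minima at the two ends of the path, in electronic energy at ωB97M-V/def2-TZVP//B3LYP-D3(BJ)/def2-SVP in the gas phase. The geometry's own method has a reaction energy of -70.2 kcal/mol between the minima at the two ends of the path, in electronic energy at B3LYP-D3(BJ)/def2-SVP in the gas phase. The calculation also has a reaction energy of -86.6 kcal/mol between the separate, relaxed molecules of the two sides, in electronic energy at ωB97M-V/def2-TZVP//B3LYP-D3(BJ)/def2-SVP in the gas phase. The blind forecast of -60.0 kcal/mol for the reaction energy in electronic energy between the separate, relaxed molecules of the two sides at ωB97M-V/def2-TZVP//B3LYP-D3(BJ)/def2-SVP in the gas phase lies 26.6 kcal/mol over the calculated value.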